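In `CC(C)C[C:8]1=[C:9](C)[CH2:5][N:6]=[N:2][CH2:4]1>>CC(C)C[C:8]([C:9](C)=[CH2:5])=[CH2:4].[N:2]#[N:6]`, the two bonds that have to break are C4-N2 and C5-N6, and no bond between atoms unjoined in the reactant has to be made. The step drawn here, read from left to right, is a retro-Diels-Alder loss of dinitrogen from a 3,6-dihydropyridazine to a diene. The reactant is a six-membered ring of four carbons and two nitrogens, running C8, C9, C5, N6, N2, C4 and back to C8. N6 and N2 are adjacent and joined by a double bond, and each carries one methylene carbon: C5 on N6 and C4 on N2. C8 and C9 are the two alkene carbons of the ring; C8 bears an isobutyl group and C9 a methyl group. Once C4-N2 and C5-N6 are broken, N6 and N2 form the dinitrogen molecule, in which the N6-N2 bond is triple. C4-C8 rises to a double bond, C9-C5 rises to a double bond, and C8-C9 drops to a single bond. The organic product is an open diene with the chain C4, C8, C9, C5, and C4 and C5 are its two methylene ends.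

Barriers are told in electronic energy, at B3LYP-D3(BJ)/def2-SVP; the zero of every barrier is the reactant at its lowest located minimum; no structure was relaxed in a solvent model: each such model acts on the gas-phase geometries as they are. This step has a barrier of 12.8 kcal/mol in the gas phase and one of 14.9 kcal/mol in a conductor-like polarizable continuum model of acetonitrile; the shift with the change of medium is +2.1 kcal/mol. In the class as counted, 345 steps, the median shift of the barrier is +1.9 kcal/mol; eight of ten lie between +0.8 kcal/mol and +2.3 kcal/mol; this step, itself counted, lies within that span. As for a further step of this class, add 1.9 kcal/mol to the value in the gas phase, and the result estimates that step's barrier in the conductor-like model of acetonitrile, the margin being 1.1 kcal/mol, the farthest that the span runs from its median; the margin is on the shift alone, not on how true the continuum model is; the margin of this class is larger than half of its median shift (1.1 kcal/mol against 1.9 kcal/mol): in eight of ten counted steps the barrier shifts the same way, by +0.8 kcal/mol at one end and +2.3 kcal/mol at the other. Taking this step as the case, 12.8 kcal/mol plus 1.9 kcal/mol is 14.7 kcal/mol; in the conductor-like model of acetonitrile the calculation finds 14.9 kcal/mol; the gap, 0.2 kcal/mol, lies inside the margin; without the 1.9 kcal/mol of the rule the gap is 2.1 kcal/mol.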